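`CCC(CC)[S@@H+:5][SiH2-:6]>>CCC(CC)[S:5][SiH3:6]`

`Fc1cccc(C(c2cccc(F)c2)[S@@H+:5][SiH2-:6])c1>>Fc1cccc(C(c2cccc(F)c2)[S:5][SiH3:6])c1`

Read from left to right, both reactions drawn here are of one class: each is a shift of a hydrogen from sulfur to silicon in the Lewis adduct of a silylene with a single thiol molecule, the second half of the insertion into the S-H bond, computed in the gas phase.

Both reactions share one reacting core. In each reactant, S5 has three bonds: to H5, to Si6 and to a carbon that bears a single hydrogen. The drawing gives S5 a positive formal charge and Si6 a negative one, and Si6 carries two hydrogens besides its bond to S5. In both reactions the Si6-H5 bond forms and the S5-H5 bond breaks, which passes H5 from S5 to Si6. Sulfur and silicon are joined on both sides of the arrow, and the carbon on S5 stays bonded to it.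

The two reactions differ in what that carbon bears. In the ethyl member it carries two ethyl groups. In the 3-fluorophenyl member it carries two 3-fluorophenyl groups: two benzene rings, each with one fluorine meta to the ring carbon attached to the central carbon. The changed groups thus stand on the carbon next to S5, an atom that takes part in none of the bonds that form or break. The atom of each group bonded to that carbon lies two bonds from S5, and each fluorine sits out on its ring.

Each product is a neutral molecule in which S5 has two bonds, to the carbon and to Si6, and Si6 carries three hydrogens, the former H5 among them. Each product retains its member's pair of groups.

No structure is optimised anew in the solvent model: the geometries are the gas-phase ones; the kind of energy and the level stay the same throughout: electronic energy, at B3LYP-D3(BJ)/def2-SVP; a barrier means, for both members, the height above the reactant at its lowest located minimum; a gap is called only where it is larger than 1.0 kcal/mol.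

The ethyl member comes to a barrier of 16.3 kcal/mol in the gas phase, the 3-fluorophenyl member to one of 14.8 kcal/mol: the two lie 1.5 kcal/mol apart, and the 3-fluorophenyl member has the lower barrier.

In a conductor-like polarizable continuum model of toluene, the ethyl member has a barrier of 18.6 kcal/mol and the 3-fluorophenyl member one of 16.9 kcal/mol; the gap is 1.7 kcal/mol, and the lower barrier is the 3-fluorophenyl member's.

Going from the gas phase to the conductor-like model of toluene, the barrier of the ethyl member moves by +2.3 kcal/mol, that of the 3-fluorophenyl member by +2.1 kcal/mol; the gap between the two, counted as the 3-fluorophenyl member's barrier less the ethyl member's, changes from -1.5 kcal/mol to -1.7 kcal/mol, by 0.2 kcal/mol.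

For the 123 pairs counted in this class, which 117 reactions make up, the median size of a barrier's move is 2.1 kcal/mol, that of a gap's move 0.2 kcal/mol; 0.4 kcal/mol or less is the move of eight gaps in ten; taken over the 50 pairs whose gap is called in the gas phase: the same order in the conductor-like model of toluene in 43, the other order in none, too close to call in 7; this pair is one of those counted.

If a further pair of this class is in question, the estimate of the gap in the conductor-like model of toluene is the gap in the gas phase, to within 0.4 kcal/mol in eight cases of ten; a single barrier is another matter: its median move, 2.1 kcal/mol, is at least twice the gap's, 0.2 kcal/mol; none of these numbers says how accurate the continuum model is.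

Here the gap moves by 0.2 kcal/mol, which is within the allowance of 0.4 kcal/mol; the pair's order holds: the 3-fluorophenyl member has the lower barrier in the gas phase and in the conductor-like model of toluene.

How often such an estimate holds was counted on some computed cases of the class; for further cases it may hold less often.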